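What can be read off `C[C:2]#[N+:8][CH-:7]/[C:3](C(F)(F)F)=[N:4]/C>>C[c:2]1[n:8][cH:7][c:3](C(F)(F)F)[n:4]1C` before anything is computed? C2 carries a methyl group and is joined to N8 by a triple bond as drawn. N8 holds a positive formal charge, and its other neighbour, C7, holds a negative one and a hydrogen. C7 is bonded to C3, which bears the trifluoromethyl group. C3 is joined by a double bond to N4, and N4 carries the second methyl group. The one bond that forms is C2-N4. The product as drawn has a five-membered ring. As drawn, from left to right, this step is a ring closure of a C-imidoyl nitrile ylide to an imidazole.

A sceptic wants three things settled before saying anything on this step. How high is the saddle point between the two ends? Is that height one number, or does it depend on the kind of energy quoted? And where does the step end?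

Which energy, counted from where, has to be pinned down first: the level is ωB97M-V/def2-TZVP//B3LYP-D3(BJ)/def2-SVP in the gas phase and the energies are given in electronic energy, unless something else is named; a barrier is counted from the reactant at its lowest located minimum. For the closure of C2-N4 the calculation finds a barrier of 0.7 kcal/mol in electronic energy above the reactant at its lowest located minimum at ωB97M-V/def2-TZVP//B3LYP-D3(BJ)/def2-SVP in the gas phase.

That figure leaves the vibrations out, so what has to be known next is what they do to it. Counting zero-point energy, the step has a barrier of 0.4 kcal/mol in electronic energy with zero-point energy above the reactant at its lowest located minimum at ωB97M-V/def2-TZVP//B3LYP-D3(BJ)/def2-SVP in the gas phase. The next kind of energy is enthalpy, and there the step stands at a barrier of 0.0 kcal/mol in enthalpy above the reactant at its lowest located minimum at ωB97M-V/def2-TZVP//B3LYP-D3(BJ)/def2-SVP in the gas phase. Does the functional of the geometry tell the same story on this shift? Going from electronic energy to enthalpy at B3LYP-D3(BJ)/def2-SVP in the gas phase moves the barrier, counted from the reactant at its lowest located minimum, by 0.7 kcal/mol, which counts as about the same.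

Free energy is the next thing to ask for. Here the saddle point carries a barrier of 1.0 kcal/mol in free energy (harmonic, 1 atm) above the reactant at its lowest located minimum at ωB97M-V/def2-TZVP//B3LYP-D3(BJ)/def2-SVP in the gas phase.

How much of that hangs on the soft vibrations? The treatment of low modes after Grimme places the entropy of each vibration between that of a harmonic oscillator and that of a free rotor, the softer vibration standing closer to the rotor, while zero-point energy and enthalpy stay harmonic. With that treatment the step has a barrier of 0.9 kcal/mol in free energy (low modes after Grimme, 1 atm) above the reactant at its lowest located minimum at ωB97M-V/def2-TZVP//B3LYP-D3(BJ)/def2-SVP in the gas phase.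

One choice remains open, the standard state. The other standard state brings a barrier of 1.0 kcal/mol in free energy (harmonic, 1 M) above the reactant at its lowest located minimum at ωB97M-V/def2-TZVP//B3LYP-D3(BJ)/def2-SVP in the gas phase. Combined with the low-mode treatment, it brings a barrier of 0.9 kcal/mol in free energy (low modes after Grimme, 1 M) above the reactant at its lowest located minimum at ωB97M-V/def2-TZVP//B3LYP-D3(BJ)/def2-SVP in the gas phase.

What is left is the third question, where the step ends. The functional of the geometry returns a reaction energy of -64.2 kcal/mol in electronic energy between the minima at the two ends of the path at B3LYP-D3(BJ)/def2-SVP in the gas phase. The step has a reaction energy of -71.4 kcal/mol in electronic energy between the minima at the two ends of the path at ωB97M-V/def2-TZVP//B3LYP-D3(BJ)/def2-SVP in the gas phase.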